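On the left of this scheme stand a carbonyl carbon with an amino group on it and an alkene carbon with two amino groups on it: `N[CH:6]=[O:5].C=[C:1](N)[NH2:3]>>C=[C:1](N)[O:5][CH:6](N)[NH2:3]`. A class means here the same pattern of bonds that form, break or change their order, between the same elements; its members are steps of two public data sets, computed anew.

One molecule, `N[CH:6]=[O:5]`, is formamide. Its carbonyl carbon C6 carries a hydrogen, an amino group and the double bond to O5, and O5 carries nothing else. The other molecule, `C=[C:1](N)[NH2:3]`, is an alkene with a methylene end. Its inner carbon C1 carries that methylene through the double bond and also two amino groups, and N3 is the nitrogen of the one that reacts. Neither molecule has a ring or a formal charge.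

Four atoms take part: C1, N3, C6 and O5. The C1-N3 bond breaks, so N3 parts from the alkene carbon. The C6-N3 bond forms, which places that nitrogen on the carbonyl carbon. The C1-O5 bond forms as well, and the C6-O5 double bond drops to a single bond. At the saddle point the reacting atoms form a ring of four atoms. The second amino group on C1, the amino group already on C6 and the methylene end stay as they are. N3 keeps its two hydrogens and C6 keeps its one. New in the product is the oxygen bridge: O5 links C1 and C6, C1 now bears the methylene, one amino group and O5, and C6 bears a hydrogen, two amino groups and O5.

Counted from the separated molecules: electronic energies, gas phase, geometries from B3LYP-D3(BJ)/def2-SVP throughout. At M06-2X/def2-TZVP this step's barrier is 61.3 kcal/mol, at ωB97M-V/def2-TZVP 60.3 kcal/mol: a move by -1.0 kcal/mol. Over 121 steps of the class, computed alike, that change has a median of -1.0 kcal/mol; its middle eight tenths run from -2.4 kcal/mol to -0.1 kcal/mol: this step lies inside that span. The barrier at M06-2X/def2-TZVP with the class's median added came within 1.4 kcal/mol of the barrier at ωB97M-V/def2-TZVP in eight of ten or more of these steps: allow for as much on a next step of the class. For this step the sum is 60.3 kcal/mol and the barrier at ωB97M-V/def2-TZVP 60.3 kcal/mol: 0.0 kcal/mol apart, within the allowance; without the median added the miss is 1.0 kcal/mol; this step is one of the 121 steps counted.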